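`CN[C:1](=O)[C:5](=[O:9])[NH:8]O`

The reactant has two neighbouring carbonyl carbons, C1 and C5, and each carries a nitrogen: a methylamino group on C1 and, on C5, the nitrogen N8, which bears one hydrogen and a hydroxyl group. The step as drawn is `CN[C:1](=O)[C:5](=[O:9])[NH:8]O>>[O+:9]#[C-:5].CN[C:1](=O)[NH:8]O`. The steps of one class all share one pattern of changing bonds between the same elements; in this step a carbon-nitrogen bond forms, a carbon-carbon bond breaks, a carbon-nitrogen bond breaks and a carbon-oxygen double bond becomes a triple bond; the members are steps that start from one molecule, taken from a public data set and computed anew. In the steps of one class the same bonds change and the same ones share an atom; the members have at most 10 non-hydrogen atoms. One molecule enters the step and two leave it. The reactant `CN[C:1](=O)[C:5](=[O:9])[NH:8]O` is a diamide of oxalic acid, and C5-C1 is the single bond between its two carbonyl carbons. C1 and N8 are both attached to C5, so the new bond links two neighbours of the same carbon. In the step, C5-C1 breaks and N8-C5 breaks, and C5 then bears only O9. The C5-O9 bond rises to a triple bond, and this pair of atoms departs as carbon monoxide, `[C-:5]#[O+:9]`, drawn with a formal negative charge on C5 and a formal positive charge on O9. The new bond N8-C1 gives the urea `CN[C:1](=O)[NH:8]O`, in which C1 now bears two nitrogens beside its carbonyl oxygen. At the saddle point C1, C5 and N8 form a ring of three atoms, and O9 lies outside it. The two barriers are taken from the minimum at the reactant end of the path; one level serves throughout, B3LYP-D3(BJ)/def2-SVP in the gas phase, for geometries and harmonic frequencies too; in this class one molecule passes through the saddle point. No vibration is ever at rest; what all of them keep at absolute zero is the zero-point energy, and its change enters the barrier. For this step the calculation gives 80.5 kcal/mol in electronic energy and 78.2 kcal/mol with zero-point energy: its correction is -2.3 kcal/mol. 61 steps counted for the class: a median correction of -3.0 kcal/mol, four in five between -3.6 kcal/mol and -2.3 kcal/mol; this step's correction lies at the upper end of that range. For a further step of the class: its electronic barrier less 3.0 kcal/mol, margin 0.7 kcal/mol: enough in at least four of five counted steps. For this step the median correction gives 77.5 kcal/mol, the computed barrier 78.2 kcal/mol: a gap of 0.7 kcal/mol, inside the margin.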